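Before trusting any number, look at what the drawing itself can vouch for: `FC(F)[C:7]#[N+:6][S-:1].[CH2:8]=[O:5]>>FC(F)[C:7]1=[N:6][S:1][O:5][CH2:8]1`. The left-hand partner is a chain of three heavy atoms, C7, N6 and S1. C7 stands at one end and bears the only substituent of the chain, a carbon with two fluorines and a hydrogen on it. N6 in the middle carries the formal positive charge. S1 at the far end carries the formal negative charge and has no other neighbour. The second partner is as bare as a carbonyl group gets: C8 is a methylene end, doubly bonded to O5, with nothing beyond hydrogens on it. The product `FC(F)[C:7]1=[N:6][S:1][O:5][CH2:8]1` has a five-membered ring and no formal charges. What has to happen is legible from this. Two bonds form, C7-C8 and S1-O5. C8-O5 drops to a single bond. C7-N6 is drawn triple on the left and double on the right.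

The step drawn here, read from left to right, is a 1,3-dipolar cycloaddition of a nitrile sulfide to a carbonyl group. This way round is computed here as a rival to the other one; whether partners of these two kinds take it in an experiment is not said here.

The drawing stops there, and what remains open is a set of plain questions. How high is the barrier? Counted from what, and in which kind of energy? Is the figure tied to the method that produced it? And where does the step end? For the terms, unless something else is named, an energy here is an electronic energy at ωB97M-V/def2-TZVP on geometries from B3LYP-D3(BJ)/def2-SVP in the gas phase, and a barrier is counted from the separated molecules. On those terms, the calculation finds an 11.0 kcal/mol barrier in electronic energy above the separated molecules at ωB97M-V/def2-TZVP//B3LYP-D3(BJ)/def2-SVP in the gas phase.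

How much of that figure belongs to the method? The test is to hold the structures still and change only the way the energy is obtained. Keeping the structures of the saddle point and of the minima on both sides as B3LYP-D3(BJ)/def2-SVP gave them, the barrier in electronic energy above the separated molecules in the gas phase is 6.5 kcal/mol at B3LYP-D3(BJ)/def2-SVP, 12.3 kcal/mol at M06-2X/def2-TZVP, 10.4 kcal/mol at ωB97X-D/def2-SVP, 12.2 kcal/mol at ωB97X-D/def2-TZVP and 11.0 kcal/mol at ωB97M-V/def2-TZVP. What, then, is the gap to the method that supplied the structures? Taking the gaps in turn, set against B3LYP-D3(BJ)/def2-SVP, M06-2X/def2-TZVP//B3LYP-D3(BJ)/def2-SVP raises the barrier, counted from the separated molecules, by 5.8 kcal/mol, both in electronic energy in the gas phase. A second check: set against B3LYP-D3(BJ)/def2-SVP, ωB97X-D/def2-SVP//B3LYP-D3(BJ)/def2-SVP raises the barrier, counted from the separated molecules, by 3.9 kcal/mol, both in electronic energy in the gas phase. A third: set against B3LYP-D3(BJ)/def2-SVP, ωB97X-D/def2-TZVP//B3LYP-D3(BJ)/def2-SVP raises the barrier, counted from the separated molecules, by 5.7 kcal/mol, both in electronic energy in the gas phase.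

That leaves the far end of the path. The step shows a -24.1 kcal/mol reaction energy in electronic energy between the minima at the two ends of the path at B3LYP-D3(BJ)/def2-SVP in the gas phase. The step has a -38.6 kcal/mol reaction energy in electronic energy between the minima at the two ends of the path at ωB97M-V/def2-TZVP//B3LYP-D3(BJ)/def2-SVP in the gas phase.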